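Student: How high is the barrier for this step, and where does the acid proton sit at the transition state?

Tutor: Let us begin with what the forecaster could see and what it could not. It saw the structures, the bonds that change, the level and the medium, and it saw no number of the calculation. Here is the reaction as drawn: `[CH:10](=[N:3]/c1ccc(F)cc1)/CC(=O)CCCCCCC.C1[C:8](=[CH:6]COC1)[N:5]1[C@@H](CCC1)[C:4]([OH:2])=O>>Fc1ccc([NH:3][C@H:10](CC(=O)CCCCCCC)[C@H:6]2/[C:8](CCOC2)=[N+:5]2\CCC[C@H]2[C:4](=O)[O-:2])cc1`. What happens here is an addition of a proline enamine to an imine.

Read the structures with me. The substrate has C10 doubly bonded to N3, and N3 bears a para-fluorophenyl ring. The pyranone proline enamine has N5 bonded to C8, C8 doubly bonded to C6, and an acid group whose O2 bears H2. Two bonds form, C10-C6 and N3-H2, and H2-O2 breaks. C8-C6 and C10-N3 drop to single bonds, and N5-C8 rises to a double bond. In the product N5 bears a positive charge and O2 a negative one.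

The forecaster pictured C6 attacking C10 while the acid delivered H2 from O2 to N3. It reasoned that N3 should gain basicity as C10 turned tetrahedral. The forecaster argued that a nitrogen accepting electron density would pull strongly on the proton. It expected H2 to be roughly shared, slightly closer to N3 than to O2. H2-O2 should be stretched, and N3-H2 should be slightly the shorter of the two.

For the barrier, the forecaster reasoned that the saddle point should lie a little above the separate molecules in electronic energy. It thought that joining two molecules into one ordered cyclic structure should cost a large entropy penalty. The flexible chain on the imine should lose some freedom as well. The forecaster concluded that this penalty and a small electronic term should make up the free energy barrier.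

The calculation comes next. The geometries and energies were obtained with OrbMol v2, a neural network potential. Counting starts at the isolated molecules, in gas-phase free energy (low modes treated after Grimme, 298 K, 1 atm). The step has a barrier of 24.7 kcal/mol. The blind forecast of 19.0 kcal/mol for the barrier ended up 5.7 kcal/mol too low. The calculation also has a 5.2 kcal/mol reaction energy, between the separated, relaxed molecules of the two sides. One initial conformer stands behind the barrier.

Now the transition state itself. GFN2-xTB yielded the bond orders, of Wiberg's kind. The new carbon-carbon bond appears as a C10-C6 distance of 2.32 Å at the transition state and C10-C6 with a bond order of 0.30. The enamine part shows C8-C6 with a bond order of 1.39 and N5-C8 with a bond order of 1.37. The imine and the carboxyl group show C10-N3 with a bond order of 1.44 and O2-C4 with a bond order of 1.41. The proton shows N3-H2 with a bond order of 0.76 and H2-O2 with a bond order of 0.13.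

That brings us to your second question, the place of the proton. On the nitrogen side, the calculation yields N3-H2 of length 1.02 Å at the product end and an N3-H2 distance of 1.06 Å at the transition state. The guess of 1.20 Å for N3-H2 lay 0.14 Å too long. On the oxygen side, the same comparison has an H2-O2 length of 0.99 Å at the start of the path and an H2-O2 distance of 1.56 Å at the saddle. The forecast of 1.30 Å for H2-O2 came out 0.26 Å too short. The potential mimics ωB97M-V with def2-TZVPD. To agree with DFT on like steps, the energy of the saddle point was lowered by three tenths of a kcal/mol.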